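What stands next to the atoms that react? In `C[Si](C)(C)O/[CH:3]=[CH:5]/[O:2][CH2:7]/[CH:1]=[CH:9]\C>>C[Si](C)(C)O[C@H:3]([C@@H:9](C)[CH:1]=[CH2:7])[CH:5]=[O:2]`, C3 carries a trimethylsilyloxy group and is double-bonded to C5, which is joined to O2. O2 links to the methylene carbon C7, C7 is joined to C1, and C1 is double-bonded to C9, which bears a methyl group.

As drawn, from left to right, this step is a Claisen-type [3,3]-sigmatropic rearrangement of an allyl vinyl or allyl aryl ether, sulfide or amine.

What has to change? C3-C9 forms and O2-C7 breaks. C5-O2 rises to a double bond. C7-C1 rises to a double bond. C3-C5 drops to a single bond. C1-C9 drops to a single bond. At the transition state the reacting atoms form a ring of six atoms, in a boat.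

How high should such a step be? The forecaster reasoned that the silyloxy group on C3 should lower the barrier somewhat. The forecaster thought that the methyl group on C9 would add only a small penalty. The forecaster expected eclipsing along the forming and breaking bonds to place the boat above the corresponding chair.

And where should the step end? The forecaster argued that the much stronger carbonyl double bond and the new carbon-carbon bond should outweigh the loss of the weaker allylic carbon-oxygen bond. The forecaster judged that trading an internal alkene for a terminal one should offset part of this gain. It concluded that the step would still be clearly downhill.

Before any energy can be weighed, its terms must be fixed: what follows is electronic energy at ωB97M-V/def2-TZVP on geometries from B3LYP-D3(BJ)/def2-SVP in the gas phase, with each barrier counted from the reactant at its lowest located minimum, wherever nothing else is named. How high is the bare climb? The calculation finds a barrier of 33.8 kcal/mol at ωB97M-V/def2-TZVP//B3LYP-D3(BJ)/def2-SVP in the gas phase, in electronic energy, above the reactant at its lowest located minimum. On the barrier: the blind forecast of 31.0 kcal/mol for the barrier in electronic energy above the reactant at its lowest located minimum at ωB97M-V/def2-TZVP//B3LYP-D3(BJ)/def2-SVP in the gas phase proved 2.8 kcal/mol too low.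

Does one kind of energy suffice? Zero-point energy is the energy of vibration that a molecule keeps even in its lowest state. With that term the step shows a barrier of 32.2 kcal/mol at ωB97M-V/def2-TZVP//B3LYP-D3(BJ)/def2-SVP in the gas phase, in electronic energy with zero-point energy, above the reactant at its lowest located minimum. What of enthalpy? Here the climb comes out as a barrier of 31.8 kcal/mol at ωB97M-V/def2-TZVP//B3LYP-D3(BJ)/def2-SVP in the gas phase, in enthalpy, above the reactant at its lowest located minimum.

And the free energy, which is what a sceptic asks for next? The harmonic treatment gives a barrier of 33.4 kcal/mol at ωB97M-V/def2-TZVP//B3LYP-D3(BJ)/def2-SVP in the gas phase, in free energy (harmonic, 1 atm), above the reactant at its lowest located minimum. Going from electronic energy to free energy (harmonic, 1 atm) at B3LYP-D3(BJ)/def2-SVP in the gas phase moves the barrier, counted from the reactant at its lowest located minimum, by 0.4 kcal/mol: the two values count as about the same. Does the handling of the low modes matter? Treated after Grimme, they give a barrier of 32.8 kcal/mol at ωB97M-V/def2-TZVP//B3LYP-D3(BJ)/def2-SVP in the gas phase, in free energy (low modes after Grimme, 1 atm), above the reactant at its lowest located minimum. What about the standard state? The harmonic value there is a barrier of 33.4 kcal/mol at ωB97M-V/def2-TZVP//B3LYP-D3(BJ)/def2-SVP in the gas phase, in free energy (harmonic, 1 M), above the reactant at its lowest located minimum. Its counterpart with the low modes after Grimme is a barrier of 32.8 kcal/mol at ωB97M-V/def2-TZVP//B3LYP-D3(BJ)/def2-SVP in the gas phase, in free energy (low modes after Grimme, 1 M), above the reactant at its lowest located minimum.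

From where is the count made? A second starting point is available, and from it the step has a barrier of 33.8 kcal/mol at ωB97M-V/def2-TZVP//B3LYP-D3(BJ)/def2-SVP in the gas phase, in electronic energy, above the minimum at the reactant end of the path.

Where does the step lead? The step has a -21.6 kcal/mol reaction energy at ωB97M-V/def2-TZVP//B3LYP-D3(BJ)/def2-SVP in the gas phase, in electronic energy, between the reactant and the product, each at its lowest located minimum. The path shows a -20.9 kcal/mol reaction energy at ωB97M-V/def2-TZVP//B3LYP-D3(BJ)/def2-SVP in the gas phase, in electronic energy, between the minima at the two ends of the path. The same path carries a -17.8 kcal/mol reaction energy at B3LYP-D3(BJ)/def2-SVP in the gas phase, in electronic energy, between the minima at the two ends of the path. The blind forecast of -17.0 kcal/mol for the reaction energy in electronic energy between the reactant and the product, each at its lowest located minimum at ωB97M-V/def2-TZVP//B3LYP-D3(BJ)/def2-SVP in the gas phase proved 4.6 kcal/mol too high.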